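`[H]/N=[C:7](/C)[N@@H+:8](C)[O-:5]`

Student: In this rearrangement, how does the oxygen get from the nitrogen onto the carbon, and how high is the hill on the way?

Start with the ring of atoms in which the bonds change. It has three members: C7, N8 and O5. In the reactant `[H]/N=[C:7](/C)[N@@H+:8](C)[O-:5]` two sides of that triangle are bonds already. C7 is bonded to N8, and N8 is bonded to O5. The third side, between C7 and O5, is open. N8 carries a formal positive charge, a hydrogen and a methyl group; O5 carries a formal negative charge and has N8 as its only neighbour. C7 is the carbon of the imine group, doubly bonded to an outer nitrogen and also holding a methyl group.

Now look at the product `[H]/N=[C:7](/C)[O:5][NH:8]C`. O5 sits between C7 and N8, and both formal charges are gone. The bond between N8 and O5 is there on both sides of the arrow, so it is the hinge of the whole event. Two things have to happen: C7-O5 forms, and N8-C7 breaks. The imine group and both methyl groups are drawn the same in reactant and product.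

That leaves your question in three parts. Where do the atoms of the triangle stand near the start of the bond changes, and what is the energy there? Where on the path does the transition state lie, and how high is it? And does the path run through a single event or through several?

Two conventions are needed for the walk. For the energies, energies are given in electronic energy at B3LYP-D3(BJ)/def2-SVP in the gas phase, unless something else is named, and a barrier is counted from the minimum at the reactant end of the path. For the bonds, the charges are IAO charges and the bond orders are of Wiberg's kind, in the IAO basis.

We set out from the reactant end and watch the open side of the triangle and the side opposite O5. The calculation gives a point close to the start: 4% into the stretch of the path in which the bonds change, the electronic energy at B3LYP-D3(BJ)/def2-SVP in the gas phase stands at 9.3 kcal/mol above the minimum at the reactant end of the path; C7-O5 is 1.96 Å long (bond order 0.19), N8-C7 is 1.50 Å long (0.84).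

The next thing to ask about is the top of the hill. According to the calculation, the transition state lies at 26% of the stretch of the path in which the bonds change, and judged by how far the bond changes have come, the transition state is early. For its height the calculation gives a 16.2 kcal/mol barrier in electronic energy above the minimum at the reactant end of the path at B3LYP-D3(BJ)/def2-SVP in the gas phase. With the energy taken again on the same geometries, it gives a 17.9 kcal/mol barrier in electronic energy above the minimum at the reactant end of the path at ωB97M-V/def2-TZVP//B3LYP-D3(BJ)/def2-SVP in the gas phase.

Beyond the summit, keep your eye on the same two sides of the triangle and read how each bond now stands. The calculation gives a point near the middle of the stretch: 49% into the stretch of the path in which the bonds change, the electronic energy at B3LYP-D3(BJ)/def2-SVP in the gas phase stands at 5.3 kcal/mol above the minimum at the reactant end of the path; C7-O5 is 1.52 Å long (bond order 0.77), N8-C7 is 1.77 Å long (0.31).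

What remains is the shape of the whole journey from one minimum to the other. On that the calculation finds that along the path the bonds change in one stage.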